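Take `COC[C:6]([O:9][CH2:5][CH:8]=[CH2:7])=[S:1]>>COC[C:6](=[O:9])[S:1][CH2:7][CH:8]=[CH2:5]`: which bonds have to be made and broken? S1-C7 forms and O9-C5 breaks. The step drawn here, read from left to right, is a [3,3] rearrangement of an O-allylic thiono compound to the S-allylic thiolo compound, drawn as one step. What is the reactant? It has C6 carrying a double bond to S1, a single bond to O9 and a methoxymethyl group. O9 bears the allyl chain: C5 is a methylene, C8 carries one hydrogen, and C7 is the terminal methylene, double-bonded to C8. And the product? C6-O9 rises to a double bond and S1-C6 drops to a single bond, which leaves S1 between C6 and C7. Along the chain, C8-C7 drops to a single bond and C5-C8 rises to a double bond, with C5 as the new terminal methylene. The zero of every barrier is the reactant at its lowest located minimum; one level serves throughout, B3LYP-D3(BJ)/def2-SVP, and the energies are electronic; the structures are the gas-phase ones throughout, and a solvent model is laid on them in single-point calculations. From the gas phase to a conductor-like polarizable continuum model of toluene this step's barrier goes from 28.2 kcal/mol to 27.6 kcal/mol: a change of -0.6 kcal/mol. Taking the 367 counted steps of the class together, a median shift of -0.9 kcal/mol is found, and a span of -1.3 kcal/mol to -0.3 kcal/mol for eight of ten; this step, itself counted, lies within that span. When a further step of the class is taken up, to get the barrier in the conductor-like model of toluene, take 0.9 kcal/mol off the one in the gas phase, the margin being 0.6 kcal/mol (so far does the span reach from its median); the margin is on the shift alone, not on how true the continuum model is; with 0.6 kcal/mol of margin on 0.9 kcal/mol, eight cases of ten share the sign of the shift, while its size runs from -1.3 kcal/mol to -0.3 kcal/mol. For the step at hand, 28.2 kcal/mol less 0.9 kcal/mol gives 27.3 kcal/mol, beside 27.6 kcal/mol computed in the conductor-like model of toluene, a distance of 0.3 kcal/mol, inside the margin; with nothing taken off the gap would be 0.6 kcal/mol.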